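In `CC[C:4]1=[CH:5][CH:7]=[CH:3][C@@:1]1(C)[CH:9]=O` the bond C9-C1 has to break and a new bond to C9 has to form. What is drawn settles that much and leaves the rest open. The ring holds five carbons. C1 carries C9, the carbon of the formyl group, and a methyl group; its two ring neighbours are C4, which carries the ethyl group, and C3, which carries a hydrogen. Either neighbour can take up C9, and there the fork lies.

On the shift onto the substituted carbon, C9-C4 forms: `CC[C:4]1=[CH:5][CH:7]=[CH:3][C@@:1]1(C)[CH:9]=O>>CC[C@:4]1([CH:9]=O)[CH:5]=[CH:7][CH:3]=[C:1]1C`. On the shift away from the group, C9-C3 forms: `CC[C:4]1=[CH:5][CH:7]=[CH:3][C@:1]1(C)[CH:9]=O>>CC[C:4]1=[C:1](C)[C@@H:3]([CH:9]=O)[CH:7]=[CH:5]1`. The reactants in these drawings are mirror images, but either enantiomer can take either path. The ring's double bonds are redrawn as well. Where C9 lands on C4, C1-C3 rises to a double bond, C5-C7 rises to a double bond, C4-C5 drops to a single bond and C7-C3 drops to a single bond. Where C9 lands on C3, C1-C4 rises to a double bond, C7-C5 rises to a double bond, C3-C7 drops to a single bond and C5-C4 drops to a single bond.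

What remains open at this point? How firmly is C9 held by its old and new partners at each saddle point? How much of each new bond exists there? How high does each path go, and which has the lower barrier? The drawings answer none of these.

Take the shift onto the substituted carbon. What does C9 hold on to at the saddle point? The optimised structure has 1.87 Å for C9-C4 and 1.87 Å for C9-C1 at the transition state of the shift onto the substituted carbon path. A pair of distances leaves the bonding itself uncounted, and a share of the change in bond order is what counts it. Here, by bond order is meant the Wiberg bond order in the IAO basis, at B3LYP-D3(BJ)/def2-SVP. C9-C4 has made 46% of its change in bond order at the transition state of the shift onto the substituted carbon path.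

The shift away from the group has to face the same two questions. Its saddle point shows 1.83 Å for C9-C3 and 1.84 Å for C9-C1 at the transition state of the shift away from the group path. C9-C3 has made 49% of its change in bond order. Does one bond run ahead of the other here? C9-C1 and C9-C3 are about equally far along at the transition state of the shift away from the group path.

A length is silent on energy, and the fork turns on energy. For the heights, energies are given in electronic energy at ωB97M-V/def2-TZVP//B3LYP-D3(BJ)/def2-SVP in the gas phase and a barrier is counted from the reactant at its lowest located minimum, unless something else is named. How high is each saddle point above the shared zero, and what is the gap between them? From the shift away from the group path to the shift onto the substituted carbon path the barrier in electronic energy above the reactant at its lowest located minimum at ωB97M-V/def2-TZVP//B3LYP-D3(BJ)/def2-SVP in the gas phase goes down by 1.6 kcal/mol, from 15.6 kcal/mol to 14.0 kcal/mol. Read for the fork itself, the shift onto the substituted carbon path is favoured over the shift away from the group path, of the paths computed.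

A sceptic still asks what separates the two saddle points. Is it the old bond? The two paths are about the same in the C9-C1 distance and the share of its change in bond order that C9-C1 has made, all at the transition state. Is it the position along the path? The transition state is central in both paths. Is it the ends of the paths, the products measured against the reactant? The reaction energy in electronic energy between the reactant and the product, each at its lowest located minimum at ωB97M-V/def2-TZVP//B3LYP-D3(BJ)/def2-SVP in the gas phase on the shift away from the group path, 0.0 kcal/mol, and that on the shift onto the substituted carbon path, -0.3 kcal/mol, are about the same. And what do the barriers look like with the method that gave the geometries? The barrier in electronic energy above the reactant at its lowest located minimum at B3LYP-D3(BJ)/def2-SVP in the gas phase on the shift away from the group path, 14.5 kcal/mol, is higher than that on the shift onto the substituted carbon path, 13.3 kcal/mol.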